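`C[C:4]#[N+:8][CH2-:1].C/[CH:5]=[CH:3]/C=O`

Are C4-C5 and C1-C3 the bonds to be made, and does any bond have to be broken, in `C[C:4]#[N+:8][CH2-:1].C/[CH:5]=[CH:3]/C=O>>C[C:4]1=[N:8][CH2:1][C@@H:3](C=O)[C@@H:5]1C`?

The step drawn here, read from left to right, is a 1,3-dipolar cycloaddition of a nitrile ylide to an alkene.

Two bonds form, C4-C5 and C1-C3, and no bond breaks. The C5-C3 double bond of the alkene drops to a single bond.

What does `[CH2-:1][N+:8]#[C:4]C` bring to the step? It is a chain of four heavy atoms, neutral overall. C1 is a methylene end with two hydrogens and the formal negative charge. It is singly bonded to N8, which carries the formal positive charge. A triple bond joins N8 to C4, and C4 bears a methyl group and no hydrogen.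

What does `C/[CH:5]=[CH:3]/C=O` bring? It is a chain of four carbons with a formyl group at one end. C3 and C5 are the two carbons of its double bond, drawn trans. C3 bears one hydrogen and the formyl group. C5 bears one hydrogen and a methyl group.

Which atom meets which? The methylene end C1 bonds to C3, the carbon with the formyl group. C4 bonds to C5, the carbon with the methyl group. Each end of the ylide chain thus finds one carbon of the alkene.

What is new in `C[C:4]1=[N:8][CH2:1][C@@H:3](C=O)[C@@H:5]1C`? A five-membered ring of C1, C3, C5, C4 and N8 has closed. N8 and C1 carry no formal charge now. N8 has a double bond to C4, which keeps its methyl group, and C1 is a ring methylene. C3 and C5 are stereocentres, drawn with defined configuration.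

Counted from the complex of the two partners: electronic energies, gas phase, geometries from B3LYP-D3(BJ)/def2-SVP throughout. Counted from the separated molecules this step's barrier at M06-2X/def2-TZVP is 1.6 kcal/mol: the two first bind to a complex 4.6 kcal/mol below them, and it is from that complex that the climb to the saddle point starts; so the barriers here count from it.

0.0 kcal/mol: by so much this step's barrier moves from M06-2X/def2-TZVP, 6.2 kcal/mol, to ωB97M-V/def2-TZVP, 6.2 kcal/mol. Eight of ten of the 193 steps of its class computed alike show a move between -0.3 kcal/mol and +0.5 kcal/mol, with a median of 0.0 kcal/mol: this step lies inside that span. The class's median move, 0.0 kcal/mol, is small: what counts on a next step of this class computed alike is the allowance: the barrier at M06-2X/def2-TZVP with the median added came within 0.5 kcal/mol of the barrier at ωB97M-V/def2-TZVP in eight of ten or more of these steps. For this step too the sum came within the allowance: 6.2 kcal/mol, 0.0 kcal/mol from its barrier at ωB97M-V/def2-TZVP; with nothing added the two barriers lie 0.0 kcal/mol apart; this step is one of the 193 steps counted.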